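Bonds to make and break, straight off the drawing: `C1C[N+:7]([O-:2])=[CH:5]C1.c1coc(C[C:1]#[CH:3])n1>>c1coc(C[C:1]2=[CH:3][O:2][N:7]3CCC[C@@H:5]32)n1`. The step drawn here, read from left to right, is a 1,3-dipolar cycloaddition of a nitrone to an alkyne. Two bonds form, C5-C1 and O2-C3, and none breaks outright. C5-N7 drops to a single bond. C1-C3 goes from triple to double. My nitrone is a five-membered ring: N7 carries the formal plus charge, and O2, outside the ring, carries the formal minus. C5 is the ring carbon double-bonded to N7, with one hydrogen on it, and three methylene groups complete the ring. The alkyne is terminal: C3 is its end carbon, with one hydrogen, and C1 is its inner carbon. C1 holds a methylene group that links it to an oxazole ring, at the ring carbon between oxygen and nitrogen. The product is a bicycle: a new five-membered ring of C1, C3, O2, N7 and C5, fused to the old ring along C5-N7, with no formal charges left. C5 is now a stereocentre, drawn as one configuration. The structures are the gas-phase ones throughout, and a solvent model is laid on them in single-point calculations; the zero of every barrier is the separated molecules; all barriers rest on electronic energies from B3LYP-D3(BJ)/def2-SVP. The barrier of this step is 6.2 kcal/mol in the gas phase, 8.8 kcal/mol in a conductor-like polarizable continuum model of toluene: a change of +2.6 kcal/mol. Taking the 474 counted steps of the class together, the barrier shifts by a median of +2.1 kcal/mol, in eight of ten steps by +1.3 kcal/mol to +2.7 kcal/mol; this step, itself counted, lies within that span. With a further step of the class in view, the barrier in the gas phase plus 2.1 kcal/mol serves as the estimate of the one in the conductor-like model of toluene, in most cases within 0.8 kcal/mol (so far does the span reach from its median); what the margin covers is the shift's spread among the counted steps, not a model's error. On the present step 6.2 kcal/mol plus 2.1 kcal/mol comes out at 8.3 kcal/mol; computed in the conductor-like model of toluene, the barrier is 8.8 kcal/mol, a distance of 0.5 kcal/mol, inside the margin; had nothing been added, 2.6 kcal/mol would lie between the two.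

How often such an estimate holds was counted on some computed cases of the class; for further cases it may hold less often.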